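`CC1(c2c(F)c(F)c(F)c(F)c2F)C[C:7](=[O+:3][O-:4])C1`

Student: What can I read off this step from its structures, and what margin do I keep for a further step of its kind?

Tutor: C7 carries two methylene groups and the oxygen pair O3 and O4, as drawn here: `CC1(c2c(F)c(F)c(F)c(F)c2F)C[C:7](=[O+:3][O-:4])C1>>CC1(c2c(F)c(F)c(F)c(F)c2F)C[C:7]2(C1)[O:3][O:4]2`. As drawn, from left to right, this step is a closure of a carbonyl oxide to a dioxirane. The reactant is built on a four-membered ring of carbon atoms. Two of its members are those methylene groups, and they link C7 to the fourth ring carbon. That fourth carbon bears a methyl group and a pentafluorophenyl group, whose benzene ring is attached through one carbon while the other five each carry a fluorine. In the reactant C7 has three neighbours, the two methylene carbons and O3, and its bond to O3 is drawn double. O3 carries a formal positive charge; O4, bonded to O3 alone, carries a formal negative charge. The product holds a three-membered ring of one carbon and two oxygens, and that ring shares one carbon with the four-membered ring. The shared carbon is C7, which now has four neighbours: the two methylene carbons, O3 and O4. O3 and O4 carry no formal charge on this side. The new bond is C7-O4, and it closes the new ring. Between C7 and O3 the second bond is gone: C7-O3 drops to a single bond.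

The energies are electronic, in the gas phase; one set of geometries, optimised at B3LYP-D3(BJ)/def2-SVP, serves both levels; each reaction energy is taken between the reactant and the product, each at its lowest located minimum. From B3LYP-D3(BJ)/def2-SVP to B3LYP-D3(BJ)/def2-TZVP this step's reaction energy goes from -22.6 kcal/mol to -20.3 kcal/mol: the reaction energy shifts by +2.3 kcal/mol. In this class, with 32 steps counted, shifts run from +1.1 kcal/mol to +2.6 kcal/mol in eight cases of ten, with a median of +2.0 kcal/mol; this step is among those counted and lies inside that span. On a further step of the class, the estimate of the reaction energy at B3LYP-D3(BJ)/def2-TZVP is the value at B3LYP-D3(BJ)/def2-SVP plus 2.0 kcal/mol, allowing 0.9 kcal/mol (how far that span reaches from its median); what the margin covers is the shift's spread among the counted steps, not the error of either level. This step by the rule: -22.6 kcal/mol plus 2.0 kcal/mol comes to -20.6 kcal/mol; at B3LYP-D3(BJ)/def2-TZVP the calculation gives -20.3 kcal/mol; the difference, 0.3 kcal/mol, is inside the margin; if the 2.0 kcal/mol is left out, the gap comes to 2.3 kcal/mol.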